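`C[C:4](=[O:8])/[CH:2]=[CH:7]\[O:1][CH:9]=O>>C/[C:4]([O:8][CH:9]=O)=[CH:2]/[CH:7]=[O:1]`

`COc1cccc([C:9](=O)[O:1]/[CH:7]=[CH:2]\[C:4](C)=[O:8])c1>>COc1cccc([C:9](=O)[O:8]/[C:4](C)=[CH:2]\[CH:7]=[O:1])c1`

Each of the two reactions drawn here, read from left to right, is a 1,5-shift of an acyl group between the two oxygens of an enol ester of a 1,3-dicarbonyl compound.

Both reactions share one backbone. The methyl-bearing carbonyl carbon C4 holds O8 and is bonded to C2; C2 is joined to C7 by a double bond, C2 and C7 each carry one hydrogen, and C7 holds O1, which is bonded to the acyl carbon C9. Each reactant is therefore a ketone at C4 and an enol ester at O1. The hydrogen member is a formate ester, and the 3-methoxyphenyl member is an ester of an aromatic acid.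

In both members, the O8-C9 bond forms and the O1-C9 bond breaks. Along the chain between the two oxygens, C4-C2 rises to a double bond, as does C7-O1, while O8-C4 and C2-C7 each drop to a single bond.

The one group that is changed stands on C9 itself, the atom that takes up the new bond to O8 and gives up its bond to O1. It is a hydrogen atom in one member and a benzene ring in the other, with a methoxy group meta to the point of attachment.

Each product is an isomer of its reactant. C7 is now an aldehyde carbon with O1 as its oxygen, and O8 is the ester oxygen on C4, which still bears its methyl group.

Each structure is the one optimised at B3LYP-D3(BJ)/def2-SVP, whatever the level of its energy; gaps of 1.0 kcal/mol or less are left uncalled; both members' barriers are counted from the reactant at its lowest located minimum; all barriers here are electronic energies in the gas phase.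

At B3LYP-D3(BJ)/def2-SVP one finds a barrier of 14.5 kcal/mol for the hydrogen member and of 20.8 kcal/mol for the 3-methoxyphenyl member; the hydrogen member's is the lower by 6.3 kcal/mol.

At B3LYP-D3(BJ)/def2-TZVP the calculation gives 14.5 kcal/mol for the hydrogen member and 20.4 kcal/mol for the 3-methoxyphenyl member: the hydrogen member has the lower one, by 5.9 kcal/mol.

With the change of level the hydrogen member's barrier moves by 0.0 kcal/mol and the 3-methoxyphenyl member's by -0.4 kcal/mol: the gap (the 3-methoxyphenyl member's barrier less the hydrogen member's) goes from +6.3 kcal/mol to +5.9 kcal/mol and so moves by 0.4 kcal/mol.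

Among 311 counted pairs that 235 reactions of the class form, the sizes of the moves have these medians: 0.3 kcal/mol for a barrier, 0.3 kcal/mol for a gap; for eight of ten gaps the move is 0.7 kcal/mol or less; among the 175 pairs with a called gap at B3LYP-D3(BJ)/def2-SVP the order is the same at B3LYP-D3(BJ)/def2-TZVP for 144, the other way round for none and too close to call for 31; this pair is among those counted.

If a further pair of this class is in question, the gap at B3LYP-D3(BJ)/def2-TZVP is usually found within 0.7 kcal/mol of the gap at B3LYP-D3(BJ)/def2-SVP; a barrier by itself moves by 0.3 kcal/mol in the median, no further than a gap (0.3 kcal/mol); the 0.7 kcal/mol comes from the spread of the gaps' moves and holds nothing of the error of either level.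

This pair's gap moves by 0.4 kcal/mol, within the 0.7 kcal/mol that eight of ten keep; and the order stands: the lower barrier is the hydrogen member's at B3LYP-D3(BJ)/def2-SVP and at B3LYP-D3(BJ)/def2-TZVP.

How often such an estimate holds was counted on some computed cases of the class; for further cases it may hold less often.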